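Look at the reactant before anything else: `[H]/N=[CH:8]/[N:6](C)[C:3](N)=[O:7]`. What sits on the reacting atoms? N6 carries a methyl group and stands between two carbons, C8 and C3. C8 is the carbon of a formimidoyl group, doubly bonded to a nitrogen that bears a hydrogen. C3 carries an amino group and the doubly bonded oxygen O7. Now the product: `[H]/N=[CH:8]/[O:7]/[C:3](N)=[N:6]/C`. The formimidoyl group has moved from nitrogen to oxygen. C8-O7 forms and C8-N6 breaks. In the drawn structures C3-N6 rises to a double bond, and C3-O7 drops to a single bond. The four atoms C8, N6, C3 and O7 make up the ring of the transition state.

What would you expect from the structures alone? The forecaster reasoned that closing a ring of four atoms would cost much distortion, so the barrier should exceed that of an ordinary addition between two molecules. The forecaster thought that the imine nitrogen would make C8 electrophilic, so the oxygen should begin to bond while the link to nitrogen was still partly there. The forecaster argued that the product gives up its carbonyl group and should be the less stable side, so the transition state should come late and look like the product. It expected no hidden intermediate and a path of a single stage.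

Now walk along the path with me. Two conventions come ahead of the numbers. For the energies, the level is B3LYP-D3(BJ)/def2-SVP in the gas phase and the energies are given in electronic energy, unless something else is named; a barrier is counted from the minimum at the reactant end of the path. For the bonds, bond orders are Wiberg bond orders in the IAO basis.

Where do oxygen and nitrogen stand around C8 in the middle of the stretch? The calculation gives a clear view of the ring there: 50% into the stretch of the path in which the bonds change, the electronic energy at B3LYP-D3(BJ)/def2-SVP in the gas phase stands at 47.1 kcal/mol above the minimum at the reactant end of the path; C8-O7 is 1.92 Å long (bond order 0.23), C8-N6 is 1.62 Å long (0.80).

How high is the top? The calculation gives a barrier of 61.7 kcal/mol in electronic energy above the minimum at the reactant end of the path at B3LYP-D3(BJ)/def2-SVP in the gas phase. On the same geometries, the second level gives a barrier of 59.5 kcal/mol in electronic energy above the minimum at the reactant end of the path at ωB97M-V/def2-TZVP//B3LYP-D3(BJ)/def2-SVP in the gas phase. On the height: the blind forecast of 40.0 kcal/mol for the barrier in electronic energy above the minimum at the reactant end of the path at B3LYP-D3(BJ)/def2-SVP in the gas phase lies 21.7 kcal/mol under the calculated value.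

And where on the path is that top? The calculation finds that the transition state comes at 64% of the stretch of the path in which the bonds change. On its position: the blind forecast that the transition state would be late does not hold: judged by how far the bond changes have come, the transition state is central.

Which of the two bonds at C8 moves ahead of the other? You can ask where each passes its midpoint. By the calculation, C8-N6 is half changed at 61% of the stretch of the path in which the bonds change, and C8-O7 is half changed at 62% of that stretch. On the sequence: the blind forecast that C8-O7 would change before C8-N6 along the path does not hold: along the path C8-N6 and C8-O7 change together.

Next, look at the far end of the stretch, where the formimidoyl carbon has changed its partner. Keep your eye on the same two distances around C8 and on the energy. The calculation places the atoms as follows: 99% into the stretch of the path in which the bonds change, the electronic energy at B3LYP-D3(BJ)/def2-SVP in the gas phase stands at 40.6 kcal/mol above the minimum at the reactant end of the path; C8-O7 is 1.40 Å long (bond order 0.92), C8-N6 is 2.37 Å long (0.04).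

One question is left: does anything interrupt the way from one end to the other? On the shape of the path: the blind forecast that the path would run in one stage holds: the path runs in one stage.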